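Which bonds have to be made and broken in `[CH:1]#[N+:7][NH-:8].CC(=O)N(C)[C:9](C)=[CH2:3]>>CC(=O)N(C)[C@@:9]1(C)[NH:8][N:7]=[CH:1][CH2:3]1`? Two bonds form, C1-C3 and N8-C9. No bond breaks outright as drawn. C1-N7 is a triple bond on the left and a double bond on the right, and C3-C9 drops to a single bond. N7-N8 is drawn single on both sides.

Which atoms carry the ends of the new bonds? The three-atom unit `[CH:1]#[N+:7][NH-:8]` is a chain C1, N7, N8. C1 bears one hydrogen, N7 bears the positive formal charge, and N8 bears one hydrogen and the negative formal charge. So the two ends of this chain, C1 and N8, are the atoms that take up new bonds, and N7 in the middle takes up none.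

What does the other molecule offer? The alkene `[CH2:3]=[C:9](C)N(C)C(C)=O` holds one carbon-carbon double bond, C3-C9. C3 is a methylene end with two hydrogens. C9 bears a methyl group and the amide nitrogen, and that nitrogen carries a methyl group and an acetyl group. The amide group stays untouched through the step.

Which end meets which? The product `CC(=O)N(C)[C@:9]1(C)[CH2:3][CH:1]=[N:7][NH:8]1` has C1 joined to the methylene carbon C3 and N8 joined to the substituted carbon C9. Its ring runs C9, N8, N7, C1, C3 and back to C9, a ring of five atoms. C1-N7 is the one double bond of that ring, C3 is a ring methylene, N8 keeps its hydrogen, and neither formal charge remains. C9 is now a stereocentre with four different neighbours: N8, C3, the methyl group and the amide nitrogen.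

What stands between these structures? One saddle point, at which the reacting atoms C1, N7, N8, C9 and C3 form a ring of five atoms, and C1-C3 and N8-C9 belong to the same step. How high does it lie?

No structure was relaxed in a solvent: each number there rests on single points at the gas-phase geometries and is set against the gas phase; energies are electronic, at B3LYP-D3(BJ)/def2-SVP, the barrier counted from the complex of the two partners; 0.5 kcal/mol or less counts as about the same. The calculation gives this step a barrier of 10.0 kcal/mol in the gas phase.

Acetonitrile raises the barrier by 1.7 kcal/mol in the conductor-like model and raises it by 1.2 kcal/mol in SMD. Toluene raises the barrier by 1.0 kcal/mol in the conductor-like model and raises it by 0.5 kcal/mol in SMD: the second counts as about the same as in the gas phase. In the conductor-like model the barrier comes out 0.7 kcal/mol higher in acetonitrile than in toluene.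

Charges are IAO charges. The labelled atoms are C1, N7 and N8 of `[CH:1]#[N+:7][NH-:8]` and C3 and C9 of `[CH2:3]=[C:9](C)N(C)C(C)=O`; at them C1-C3 and N8-C9 form, C1-N7 drops to a double bond and C3-C9 drops to a single bond. Signs aside, the labelled atoms bear 0.12 e less charge at the transition state than at the reactant end of the path. Of every 100 steps computed alike whose labelled atoms bear over 0.10 e less charge, signs aside, at the transition state, acetonitrile in the conductor-like model lowers the barrier in 31, leaves it about the same in 36 and raises it in 33: this step is one of the 33 with the higher barrier; in SMD acetonitrile raises this step's barrier.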